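`C[c:9]1[n:5][n:2][cH:4][n:7][n:11]1.Cl[C:6]#[CH:3]>>C[C@@:9]12[N:5]=[N:2][C@@H:4]([N:7]=[N:11]1)[C:6](Cl)=[CH:3]2`

`C[c:9]1[n:5][n:2][cH:4][n:7][n:11]1.[CH:3]#[CH:6]>>C[C@@:9]12[N:5]=[N:2][C@@H:4]([N:7]=[N:11]1)[CH:6]=[CH:3]2`

Each of the two reactions drawn here, read from left to right, is a Diels-Alder reaction of an azine with an alkyne.

The chloro member and the hydrogen member both join the same azine to an alkyne. The azine is a six-membered ring of four nitrogen atoms and two carbon atoms, each carbon lying between two nitrogen atoms. The ring runs C9, N5, N2, C4, N7, N11; C9 bears a methyl group and C4 a hydrogen atom. The alkyne carbons are C3 and C6, joined by a triple bond, and C3 bears a hydrogen atom in both members. Two bonds form: C9-C3 and C4-C6. No bond is drawn as breaking. In the azine ring, C9-N11, C9-N5, N7-C4 and N2-C4 each drop to a single bond, while N11-N7 and N5-N2 each rise to a double bond; C3-C6 is drawn as a double bond in the products. The one group that is changed stands on C6: a chlorine atom in the chloro member, a hydrogen atom in the hydrogen member. C6 is itself a reacting atom, one end of the new bond C4-C6. Each product is bicyclic: the bridgeheads C9, with its methyl group, and C4 are linked by three two-atom bridges, N5-N2, N11-N7 and C3-C6. In the product of the chloro member, the chlorine atom stands on C6, next to the bridgehead C4.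

A gap is called only where it is larger than 1.0 kcal/mol; every barrier below is an electronic energy in the gas phase; the zero of both barriers is the separated molecules; one set of geometries, from B3LYP-D3(BJ)/def2-SVP, serves both levels. At B3LYP-D3(BJ)/def2-SVP one finds a barrier of 15.7 kcal/mol for the chloro member and of 14.2 kcal/mol for the hydrogen member; the hydrogen member's is the lower by 1.5 kcal/mol. The chloro member comes to a barrier of 19.7 kcal/mol at ωB97M-V/def2-TZVP, the hydrogen member to one of 17.9 kcal/mol; the hydrogen member's is the lower by 1.8 kcal/mol. With the change of level the chloro member's barrier moves by +4.0 kcal/mol and the hydrogen member's by +3.7 kcal/mol; the gap, the hydrogen member's barrier less the chloro member's, goes from -1.5 kcal/mol to -1.8 kcal/mol: a move of 0.3 kcal/mol. Across 150 counted pairs of 119 reactions in this class, 4.1 kcal/mol is the median size of a barrier's move and 0.5 kcal/mol that of a gap's; eight of ten gaps move by 1.2 kcal/mol or less; the order that is called at B3LYP-D3(BJ)/def2-SVP, in 74 pairs, stands at ωB97M-V/def2-TZVP in 60, is turned round in none and is too close to call in 14; the class's count takes in this pair too. If a further pair of this class is in question, the gap at ωB97M-V/def2-TZVP is estimated as the gap at B3LYP-D3(BJ)/def2-SVP, plus or minus 1.2 kcal/mol in eight cases of ten; against a gap's 0.5 kcal/mol, a barrier's own median move is 4.1 kcal/mol: twice as much or more; none of these numbers says how accurate either level is. This pair's gap moves by 0.3 kcal/mol, within the allowance of 1.2 kcal/mol; and the order stands: the lower barrier is the hydrogen member's at B3LYP-D3(BJ)/def2-SVP and at ωB97M-V/def2-TZVP.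

How often such an estimate holds was counted on some computed cases of the class; for further cases it may hold less often.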